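The question is how high the barrier of the step `C[SiH2:6][C:9](C)=[O:8]>>C[SiH2:6][O:8][C:9]C` stands and what its transition state looks like. The forecaster reasoned that the product would be a siloxy-substituted methylcarbene, with C9 left holding two substituents and a lone pair.

The step drawn here, read from left to right, is a 1,2-shift of silicon from carbon to oxygen in an acylsilane.

In the reactant Si6 carries a methyl group and two hydrogens and is bonded to C9, and C9 also bears a methyl group and a double bond to O8. In the product O8 stands between Si6 and C9, and C9 keeps only its methyl group and O8. The Si6-O8 bond forms, Si6-C9 breaks and C9-O8 drops to a single bond.

The forecaster pictured Si6 bridging C9 and O8 at the transition state. It argued that the ability of silicon to expand its coordination would make the migration feasible. The forecaster reasoned that a silicon-oxygen bond would be much stronger than a silicon-carbon bond, which should favour the shift. It also reasoned that a singlet carbene would remain a high-energy species even with an oxygen lone pair donating into the empty orbital of C9. The forecaster concluded that the step would be endergonic and that the barrier would have to exceed the reaction energy. Because the step would be uphill, the forecaster expected the transition state to resemble the product and called it late. The Si6-C9 bond should be largely broken and clearly stretched beyond a normal silicon-carbon length, and Si6-O8 should be nearly formed and stand only modestly beyond its final length.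

The energies come next. The level is ωB97X-D/def2-TZVP//B3LYP-D3(BJ)/def2-SVP in the gas phase and the energies are given in free energy (harmonic, 1 M), unless something else is named; a barrier is counted from the minimum at the reactant end of the path. For the whole step the calculation reports a reaction energy in free energy (harmonic, 1 M) between the minima at the two ends of the path at ωB97X-D/def2-TZVP//B3LYP-D3(BJ)/def2-SVP in the gas phase that comes to 29.3 kcal/mol. The climb to the saddle point comes out as a barrier in free energy (harmonic, 1 M) above the minimum at the reactant end of the path at ωB97X-D/def2-TZVP//B3LYP-D3(BJ)/def2-SVP in the gas phase that comes to 32.6 kcal/mol. The blind forecast of 32.0 kcal/mol for the barrier in free energy (harmonic, 1 M) above the minimum at the reactant end of the path at ωB97X-D/def2-TZVP//B3LYP-D3(BJ)/def2-SVP in the gas phase came out 0.6 kcal/mol too low, which counts as a hit.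

How long are the two changing bonds? The path opens with Si6-C9 measuring 1.95 Å at the reactant end of the path, and the optimised saddle point has Si6-C9 measuring 2.06 Å at the transition state. The forecast of 2.30 Å for Si6-C9 came out 0.24 Å too long.

Turning to the contact between silicon and oxygen, the path ends with Si6-O8 measuring 1.74 Å at the product end of the path, and the saddle point has Si6-O8 measuring 1.84 Å at the transition state. The forecast of 1.95 Å for Si6-O8 came out 0.11 Å too long, which counts as a hit.

What remains is the electronic side of the saddle point. Charges are IAO charges and bond orders are Wiberg bond orders in the IAO basis, at B3LYP-D3(BJ)/def2-SVP. For silicon the path has Si6 with a charge of 0.71 e at the reactant end of the path and Si6 with a charge of 0.96 e at the transition state. Oxygen shows O8 with a charge of -0.38 e at the reactant end of the path and O8 with a charge of -0.45 e at the transition state. For the carbon atom the pair is C9 with a charge of 0.15 e at the reactant end of the path and C9 with a charge of 0.06 e at the transition state.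

How far have the bonds come at the saddle point? The structure carries an Si6-O8 bond order of 0.45, an Si6-C9 bond order of 0.47 and a C9-O8 bond order of 1.60. In terms of progress, Si6-O8 stands at 63% of its change in bond order, and Si6-C9 stands at 50% of its change in bond order. On average the two forming and breaking bonds stand at 56% of their change in bond order, with a synchronicity of 0.89 at the transition state. Along the path the bonds change in one stage. The blind forecast that the transition state would be late does not hold: the saddle point is central.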